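Read the drawing for what sits on the reacting atoms: `C[CH:8]=[CH2:6].[H]/N=[C:5](/C)[NH2:1]>>[H]/N=[C:5](/C)[CH:8](C)[CH2:6][NH2:1]`. The steps classed with this one are steps that start from two molecules, taken from a public data set and computed anew; they share one pattern of bonds with it: a carbon-carbon bond forms, a carbon-nitrogen bond forms, a carbon-nitrogen bond breaks and a carbon-carbon double bond becomes a single bond. Membership goes by the changing bonds and by which of them share an atom, not by what else the molecules bear; the largest member has 10 non-hydrogen atoms.

One of the two molecules is propene. Its double bond joins C8, which bears a methyl group and one hydrogen, to C6, a methylene end with two hydrogens. The other molecule is acetamidine. Its carbon C5 bears a methyl group, a doubly bonded imine nitrogen with one hydrogen, and the amino nitrogen N1 with two hydrogens. The alkene carbons are thus the two reacting atoms of propene, and C5 and N1 are the two reacting atoms of acetamidine. In this step the amino group leaves C5 and ends up on the alkene. C5-N1 breaks. C5-C8 forms, which puts the amidine carbon on the methyl-bearing end of the alkene. N1-C6 forms, which puts the amino nitrogen on the methylene end. C8-C6 drops to a single bond. At the saddle point the reacting atoms C5, C8, C6 and N1 form a ring of four atoms. The product is an open-chain primary amine: C5 is now an imine carbon joined to C8, and C8 now bears C5, C6, its methyl group and one hydrogen, while C6 ends the chain with N1.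

Gas phase, electronic energies, barriers from the separated molecules; the geometries come from B3LYP-D3(BJ)/def2-SVP. +0.2 kcal/mol: by so much this step's barrier moves from M06-2X/def2-TZVP, 66.6 kcal/mol, to ωB97M-V/def2-TZVP, 66.8 kcal/mol. Of its class 217 steps are computed alike: for them that move has a median of -0.9 kcal/mol, and eight of ten lie between -2.0 kcal/mol and +0.2 kcal/mol: this step lies at the upper edge of that span. The class's median move, -0.9 kcal/mol, is smaller than the allowance, so it is the allowance that counts; what carries over to a next step computed alike is the barrier at M06-2X/def2-TZVP plus the class's median, with an allowance of 1.1 kcal/mol, as an estimate of the barrier at ωB97M-V/def2-TZVP: of the steps counted, eight of ten or more bear that out. If nothing is added, this step's barrier at M06-2X/def2-TZVP is 0.2 kcal/mol off the one at ωB97M-V/def2-TZVP; the class's median added gives a sum of 65.7 kcal/mol, 1.1 kcal/mol away: within the allowance; on this step the median added makes the miss larger, not smaller. This step belongs to the 217 steps counted.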